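Student: How high is the barrier when the acetyl group in `CC(=O)C[C@@]1(O)CN1` shifts from carbon to nitrogen, and how closely can that be estimated from the drawing alone?

Let us begin with what the forecaster could see, and what not. It had the two structures, `C[C:1](=O)[CH2:4][C@@:5]1(O)C[NH:9]1` and `C[C:1](=O)[NH:9]C[C:5](O)=[CH2:4]`, the list of bonds that change, and the level and medium of the calculation. It had no energy, no length and no bond order.

The drawings themselves say this. In the reactant, N9 and C5 sit in a three-membered ring, C5 carries a hydroxyl group and the methylene carbon C4, and C4 is bonded to the ketone carbon C1. In the product, N9 is bonded to C1, and the three-membered ring is gone. So N9-C1 forms, C1-C4 breaks, N9-C5 breaks, and C5-C4 rises to a double bond. The reacting atoms N9, C5, C4 and C1 make up a ring of four atoms at the saddle point.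

Now the forecast. The forecaster reasoned that stretching the ring bond to nitrogen should cost little energy. It thought the nitrogen lone pair a competent nucleophile toward the ketone carbon, and it expected the product side to lie below the reactant side. Against that, the forecaster judged a four-membered arrangement to be geometrically awkward, and it expected the acyl transfer through so tight a ring to be costly. From these opposing points it guessed a barrier that would be neither small nor prohibitive. The forecaster reasoned that an energy-releasing step through such an awkward geometry should have its transition state near the middle. It expected the new bond from nitrogen to the carbonyl carbon to be long there, and it expected the ring bond to be stretched beyond a normal single bond without being severed.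

Next to that stands the geometry of the saddle point. The calculation gives lengths of 1.71 Å for C1-C4 and 1.87 Å for N9-C5 and 1.67 Å for N9-C1 at the transition state. On the two bonds to nitrogen: N9-C5 at the transition state, 1.87 Å, is longer than N9-C1, 1.67 Å.

For the question of how far each bond has changed, a convention is needed: the bond orders are of Wiberg's kind, in the IAO basis and the charges are IAO charges, at B3LYP-D3(BJ)/def2-SVP on the data set's geometries. On the three bonds that form or break, the calculation finds that N9-C5 has made 59% of its change in bond order at the transition state, N9-C1 has made 56% of its change in bond order, and C1-C4 has made 27% of its change in bond order. For the carbon-carbon bond that becomes the enol double bond, it gives a bond order of 1.12 for C5-C4. As an average, the three forming and breaking bonds have made 47% of their change in bond order on average.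

Now the energies, and again a convention comes in front: what follows is electronic energy at B3LYP-D3/TZVP in the gas phase wherever nothing else is named, with each barrier counted from the reactant as the data set optimised it on its own. Bond orders and charges are ours, at B3LYP-D3(BJ)/def2-SVP on the geometries of the RGD1 data set; the energies are that set's own, at B3LYP-D3/TZVP; the set assigned the saddle point to this reaction with a trained classifier, and it reports no path followed from it at a DFT level. The data set lists this step in the opposite direction: the side told here as the reactant is the one that it lists as the product, and the barrier told here is counted from the data set's own energies of the saddle point and of that side.

For the height you asked about, the calculation gives a 49.7 kcal/mol barrier in electronic energy at B3LYP-D3/TZVP in the gas phase (above the reactant as the data set optimised it on its own). Between the two sides it gives a reaction energy in electronic energy at B3LYP-D3/TZVP in the gas phase (between the molecules of the two sides, each as the data set optimised it on its own) that comes to -24.6 kcal/mol. For the way back it gives a reverse barrier in electronic energy at B3LYP-D3/TZVP in the gas phase (above the product as the data set optimised it on its own) that comes to 74.4 kcal/mol.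

That leaves the verdicts, item by item. On the position of the saddle point: the blind forecast that the transition state would be central holds: the transition state is central. On the ring bond: the blind forecast of 1.95 Å for N9-C5 at the transition state was 0.08 Å too long, which counts as a hit. On the new bond to the carbonyl carbon: the forecast of 2.00 Å for N9-C1 was 0.33 Å too long. On the barrier: the blind forecast of 35.0 kcal/mol for the barrier in electronic energy at B3LYP-D3/TZVP in the gas phase (above the reactant as the data set optimised it on its own) was 14.7 kcal/mol too low.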